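On the left of `[CH2:6]=[S+:1][O-:7].C[C:8](C)=[CH:4]c1cccnc1>>C[C:8]1(C)[CH2:6][S:1][O:7][C@@H:4]1c1cccnc1`, C8 carries two methyl groups, and C4, its partner in the alkene double bond, carries one hydrogen and a pyridine ring. In the other molecule, C6 is a methylene end bonded to S1, and S1 carries O7, with the formal plus charge on S1 and the formal minus charge on O7.

The step drawn here, read from left to right, is a 1,3-dipolar cycloaddition of a sulfine (a thiocarbonyl oxide) to an alkene.

What changes between the two sides? Two bonds form, C6-C8 and O7-C4. C6-S1 drops to a single bond, and C8-C4 drops to a single bond. The drawn product has a ring of five atoms, with the two methyl groups on C8 and the pyridine ring on C4.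

Where do the structures of the calculation come from? The saddle point of this step and the minima on both sides were optimised at B3LYP-D3(BJ)/def2-SVP. At the saddle point the reacting atoms form a ring of five atoms, and its shape is exo. Every other level here is a single point on those geometries.

That leaves three open questions. How high is the barrier at the level of the optimisation? What barrier and reaction energy does each other level give? How far does each of those barriers stand from the first?

Energies are given in electronic energy at B3LYP-D3(BJ)/def2-SVP in the gas phase, unless something else is named, and a barrier is counted from the separated molecules. For this step the calculation gives a 10.8 kcal/mol barrier in electronic energy above the separated molecules at B3LYP-D3(BJ)/def2-SVP in the gas phase. Across the step as a whole stands a reaction energy of -43.8 kcal/mol in electronic energy between the separate, relaxed molecules of the two sides at B3LYP-D3(BJ)/def2-SVP in the gas phase.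

Next comes a new functional on the basis set of the optimisation. What does it give for the step? On those geometries the step meets a 17.1 kcal/mol barrier in electronic energy above the separated molecules at ωB97X-D/def2-SVP//B3LYP-D3(BJ)/def2-SVP in the gas phase. The two sides come with a reaction energy of -49.8 kcal/mol in electronic energy between the separate, relaxed molecules of the two sides at ωB97X-D/def2-SVP//B3LYP-D3(BJ)/def2-SVP in the gas phase. How far does that barrier stand from the first one? Going from B3LYP-D3(BJ)/def2-SVP to ωB97X-D/def2-SVP//B3LYP-D3(BJ)/def2-SVP, in electronic energy in the gas phase, raises the barrier, counted from the separated molecules, by 6.3 kcal/mol.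

What happens when the basis set alone changes? On the same geometries the step meets a 24.5 kcal/mol barrier in electronic energy above the separated molecules at ωB97X-D/def2-TZVP//B3LYP-D3(BJ)/def2-SVP in the gas phase. Its balance for the two sides is a reaction energy of -31.9 kcal/mol in electronic energy between the separate, relaxed molecules of the two sides at ωB97X-D/def2-TZVP//B3LYP-D3(BJ)/def2-SVP in the gas phase. Measured against the level of the optimisation, going from B3LYP-D3(BJ)/def2-SVP to ωB97X-D/def2-TZVP//B3LYP-D3(BJ)/def2-SVP, in electronic energy in the gas phase, raises the barrier, counted from the separated molecules, by 13.7 kcal/mol.

Two levels remain, each with a functional of its own. What does the first of them give? On those geometries the step meets a 16.5 kcal/mol barrier in electronic energy above the separated molecules at M06-2X/6-31G(d)//B3LYP-D3(BJ)/def2-SVP in the gas phase. Between the two sides stands a reaction energy of -52.8 kcal/mol in electronic energy between the separate, relaxed molecules of the two sides at M06-2X/6-31G(d)//B3LYP-D3(BJ)/def2-SVP in the gas phase. The shift is plain: going from B3LYP-D3(BJ)/def2-SVP to M06-2X/6-31G(d)//B3LYP-D3(BJ)/def2-SVP, in electronic energy in the gas phase, raises the barrier, counted from the separated molecules, by 5.7 kcal/mol.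

And the other one? On the same geometries the step meets a 17.9 kcal/mol barrier in electronic energy above the separated molecules at PBE0-D3(BJ)/def2-TZVP//B3LYP-D3(BJ)/def2-SVP in the gas phase. The two sides come with a reaction energy of -34.2 kcal/mol in electronic energy between the separate, relaxed molecules of the two sides at PBE0-D3(BJ)/def2-TZVP//B3LYP-D3(BJ)/def2-SVP in the gas phase. Set beside the level of the optimisation, going from B3LYP-D3(BJ)/def2-SVP to PBE0-D3(BJ)/def2-TZVP//B3LYP-D3(BJ)/def2-SVP, in electronic energy in the gas phase, raises the barrier, counted from the separated molecules, by 7.1 kcal/mol.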